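In `CC[S:1]([CH2:6][CH3:9])=[N:2]C(=O)c1cccc(F)c1>>[CH2:9]=[CH2:6].CC[S:1][NH:2]C(=O)c1cccc(F)c1` the bonds to make and break are H9-N2, which forms, and H9-C9 and C6-S1, which break. As drawn, from left to right, this step is a syn elimination of a sulfilimine over five centres, the nitrogen taking the beta hydrogen, giving an alkene and a sulfenamide. The left side is a single molecule, the sulfilimine `CC[S:1]([CH2:6][CH3:9])=[N:2]C(=O)c1cccc(F)c1`. Its sulfur, S1, carries two ethyl groups, and one of them is the reacting one: C6 is the methylene carbon of that group, bound to S1, and C9 is its methyl carbon, which holds H9 among its three hydrogens. N2 is the nitrogen drawn double-bonded to S1, and it carries no hydrogen on this side; its remaining bond goes to the carbonyl carbon of a benzoyl group with fluorine meta to the carbonyl. The right side is two molecules. One is ethylene, `[CH2:9]=[CH2:6]`, built from C6 and C9, each of which ends with two hydrogens. C9-C6 rises to a double bond. The other is the sulfenamide `CC[S:1][NH:2]C(=O)c1cccc(F)c1`, which holds all the remaining atoms. In it the former H9 stands on N2, and the sulfur-nitrogen link, drawn double on the left, is drawn single. S1 ends with two bonds, to N2 and to the second ethyl group, where the left side draws four. No formal charge is drawn on either side. In this class one molecule becomes two; both reaction energies are taken between the separate, relaxed molecules of the two sides, the reactant side's energy being taken off the product side's; a single level serves throughout, B3LYP-D3(BJ)/def2-SVP in the gas phase, for geometries and harmonic frequencies too; each species counts as an ideal gas at 1 atm, 298.15 K; what is called the entropy term is minus the temperature times the change of entropy: plus where entropy is lost, minus where it is gained. In electronic energy the reaction energy is 2.6 kcal/mol, in free energy -11.1 kcal/mol: this step's correction comes to -13.7 kcal/mol. One molecule ends as two, so vibration has turned into free motion: the entropy term alone comes to -11.8 kcal/mol; the rest of the correction, -1.9 kcal/mol, is zero-point energy and thermal enthalpy. Across all classes, over 8,900 computed steps in which one molecule becomes two (none larger than 27 non-hydrogen atoms), the middle one of the corrections is -15.2 kcal/mol; four in five stay between -17.1 kcal/mol and -13.4 kcal/mol; where no class is known, the rule by the count of molecules serves: take 15.2 kcal/mol off the electronic reaction energy and keep a margin of 1.9 kcal/mol. The margin is too narrow for some kinds of splitting, though, which take off about 18 kcal/mol. Among 95 counted steps of this class the median correction is -13.7 kcal/mol; -15.0 kcal/mol to -13.3 kcal/mol holds four in five; this step lies inside that range. On a further step of the class the estimate of the reaction energy in free energy is its electronic reaction energy less 13.7 kcal/mol, with a margin of 1.3 kcal/mol (how far that range reaches from its median: at least four in five of the counted steps stay within that margin); neither margin says how accurate a reaction energy is at this level: each measures the spread of the correction. The rule by the count of molecules, worked on this step, gives -12.6 kcal/mol where the calculation has -11.1 kcal/mol: 1.5 kcal/mol apart, inside that rule's margin of 1.9 kcal/mol. The class's rule on this step: 2.6 kcal/mol less 13.7 kcal/mol gives -11.1 kcal/mol, which is the computed value to the tenth; on this step the class's rule is the closer of the two.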